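What did the forecaster have to go on? It saw the open-chain acid `[CH3:6]C(N)C(N)C[C:7](=O)[OH:2]`, the cyclic ketone `NC1CC(=O)CC1N` and the water that leaves with it. It also saw the bonds that change, the method and the medium. No energy, no length and no bond order of the calculation was before it.

What can be read off the drawings? The methyl carbon C6 carries H6, and the carboxyl carbon C7 carries the hydroxyl oxygen O2. C6-C7 forms and O2-H6 forms, while C6-H6 breaks and C7-O2 breaks. Joining C6 to C7 closes a five-membered carbon ring that keeps both amino groups. At the transition state the reacting atoms C6, H6, O2 and C7 make a ring of four atoms.

How high did the forecaster think the climb would be? The forecaster reasoned that a hydrogen passing across so tight a ring should be costly. It reasoned that the methyl carbon would bring no acidity to the attack, and that the carboxyl carbon would be a reluctant partner. The forecaster judged the amino groups too remote to take part in the bonding. The closure of the ring was expected neither to help nor to hurt much. A very high barrier was therefore expected.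

Where on the path would the saddle point lie? The forecaster argued that the bonds made and the bonds given up should roughly balance, so that the transition state would be central. The new carbon-carbon bond was expected to be still long there. The hydrogen was expected to sit about midway between C6 and O2.

Now the calculated geometry. For the ring-closing contact, the optimised saddle point has C6-C7 at 2.22 Å at the transition state, against C6-C7 at 1.52 Å at the product end of the path. The blind forecast of 2.10 Å for C6-C7 at the transition state is 0.12 Å shorter than the calculated value and counts as a hit.

Where is the hydrogen? The same structure shows O2-H6 at 1.13 Å and C6-H6 at 1.57 Å. The hydrogen thus sits nearer to O2 than the midway guess had placed it. As to its distance from oxygen, the forecast of 1.35 Å for O2-H6 is 0.22 Å longer than the calculated value.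

How far have the bonds come? A word on terms: by bond order is meant the Wiberg bond order in the IAO basis, by charge the IAO charge, at B3LYP-D3(BJ)/def2-SVP. In these terms C6-C7 has made 31% of its change in bond order at the transition state, and C6-H6 has made 70% of its change in bond order. For the remaining pair, O2-H6 has made 56% of its change in bond order, and C7-O2 has made 49% of its change in bond order. Over the whole set, the four forming and breaking bonds have made 52% of their change in bond order on average. On the place of the saddle point, the blind forecast that the transition state would be central holds: the saddle point is central.

How high is the barrier? The convention comes in here: barriers are counted from the minimum at the reactant end of the path; unless something else is named they are given in electronic energy, in the gas phase, at M06-2X/def2-TZVP//B3LYP-D3(BJ)/def2-SVP. Two other methods are at hand, and one of them yields a barrier of 79.1 kcal/mol in electronic energy above the minimum at the reactant end of the path at B3LYP-D3(BJ)/def2-SVP in the gas phase. The other yields a barrier of 81.6 kcal/mol in electronic energy above the minimum at the reactant end of the path at ωB97M-V/def2-TZVP//B3LYP-D3(BJ)/def2-SVP in the gas phase. The calculation finds a barrier of 83.3 kcal/mol in electronic energy above the minimum at the reactant end of the path at M06-2X/def2-TZVP//B3LYP-D3(BJ)/def2-SVP in the gas phase. The blind forecast of 72.0 kcal/mol for the barrier in electronic energy above the minimum at the reactant end of the path at M06-2X/def2-TZVP//B3LYP-D3(BJ)/def2-SVP in the gas phase lies 11.3 kcal/mol under the calculated value.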